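`C[C:6]1(C)[C:7](=O)[O:8][C@H:9]1c1ccccc1F`

Two methyl groups sit on C6, and a hydrogen and an ortho-fluorophenyl group sit on C9, in the reaction as drawn: `C[C:6]1(C)[C:7](=O)[O:8][C@H:9]1c1ccccc1F>>C[C:6](C)=[C:7]=O.Fc1ccccc1[CH:9]=[O:8]`. The step drawn here, read from left to right, is a [2+2] cycloreversion of a beta-lactone to a ketene and a carbonyl compound. On the left stands one molecule, a lactone whose ring of four atoms is made up of C6, C7, O8 and C9. C7 is the carbonyl carbon of this ring and carries an oxygen outside it, and O8 is the ring oxygen of the ester group. On the right stand two molecules. One is dimethylketene, with C6 as the carbon bearing the methyl groups and C7 as the carbon bonded to oxygen. The other is ortho-fluorobenzaldehyde, with C9 as the aldehyde carbon and O8 as its carbonyl oxygen. Two ring bonds break: C6-C9 and O8-C7. No pair of atoms that is unbonded in the lactone is bonded on the product side. C6-C7 rises to a double bond, and C9-O8 rises to a double bond. C9 is the one stereocentre of the lactone, and the two products have none. Electronic energies in the gas phase are used throughout; by reaction energy is meant the difference between the separate, relaxed molecules of the two sides; both levels are run on one set of geometries, from B3LYP-D3(BJ)/def2-SVP. At M06-2X/def2-TZVP this step's reaction energy is 34.0 kcal/mol; at ωB97M-V/def2-TZVP it is 36.4 kcal/mol: the reaction energy shifts by +2.4 kcal/mol. For this class (167 counted steps), the median shift is +1.6 kcal/mol and eight of ten fall between +1.0 kcal/mol and +2.1 kcal/mol; this step is among those counted and lies over that span. As to a further step of the class, the reaction energy at ωB97M-V/def2-TZVP is estimated as the one at M06-2X/def2-TZVP plus 1.6 kcal/mol, with a margin of 0.6 kcal/mol, as far as that span reaches from the median; the margin is on the shift between the two levels alone, not on how accurate either level is. On this step: 34.0 kcal/mol plus 1.6 kcal/mol gives 35.6 kcal/mol, against 36.4 kcal/mol at ωB97M-V/def2-TZVP, a gap of 0.8 kcal/mol, outside the margin.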